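`COC(=O)c1ccc([C:7]#[N+:3][CH-:9]/[CH:6]=[N:1]/C)cc1`

A benzene ring with a methyl ester group para to C7 sits on C7, and a methyl group sits on N1, in this step: `COC(=O)c1ccc([C:7]#[N+:3][CH-:9]/[CH:6]=[N:1]/C)cc1>>COC(=O)c1ccc(-[c:7]2[n:1](C)[cH:6][cH:9][n:3]2)cc1`. As drawn, from left to right, this step is a ring closure of a C-imidoyl nitrile ylide to an imidazole.

What is the reactant? The molecule `C/[N:1]=[CH:6]/[CH-:9][N+:3]#[C:7]c1ccc(C(=O)OC)cc1` is an open chain that runs from the benzene ring through C7, N3, C9 and C6 to N1. C7 and N3 share a triple bond, and N3 carries a formal positive charge. C9 carries one hydrogen and a formal negative charge, and a single bond joins it to C6. C6 carries one hydrogen and a double bond to N1.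

What is the product? The molecule `COC(=O)c1ccc(-[c:7]2[n:3][cH:9][cH:6][n:1]2C)cc1` holds a five-membered ring of three carbons and two nitrogens, and it carries no formal charge. N1 is the ring nitrogen with the methyl group. N3 has two ring bonds and no substituent. C7 stands between the two nitrogens and bears the benzene ring.

Which bonds differ between the two sides? C7-N1 is the new bond, and it closes the ring. No bond between the labelled atoms is gone. With the ring written in localised bonds, C6-N1 drops to a single bond and C9-C6 rises to a double bond. C7-N3, a triple bond in the reactant, is a double bond of the ring in the product.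

Reaction energies are differences between the reactant and the product, each at its lowest located minimum; the energies are electronic, in the gas phase; both levels are run on one set of geometries, from B3LYP-D3(BJ)/def2-SVP. At B3LYP/def2-SVP this step's reaction energy is -55.4 kcal/mol; at B3LYP-D3(BJ)/def2-SVP it is -58.2 kcal/mol, a shift of -2.8 kcal/mol. In this class, with 77 steps counted, the same change of level shifts the reaction energy by -2.1 kcal/mol in the median, by -3.1 kcal/mol to -0.8 kcal/mol in eight of ten; among those counted, this step lies inside that span. Given a further step of the class, the class's rule gives that step's reaction energy at B3LYP-D3(BJ)/def2-SVP as the one at B3LYP/def2-SVP less 2.1 kcal/mol, give or take 1.3 kcal/mol, that span's farthest reach from its median; that margin is on the change of level alone; 1.3 kcal/mol of margin on a median of 2.1 kcal/mol is more than half: what carries to a further step is the direction of the shift more than its size. Worked on this step, -55.4 kcal/mol less 2.1 kcal/mol makes -57.5 kcal/mol, where B3LYP-D3(BJ)/def2-SVP gives -58.2 kcal/mol, 0.7 kcal/mol away, inside the margin; the rule aside, 2.8 kcal/mol separates the value at B3LYP/def2-SVP from the value at B3LYP-D3(BJ)/def2-SVP. With the geometries unchanged, a better level, ωB97M-V/def2-TZVP, gives this step a reaction energy of -67.4 kcal/mol.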